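`O=CC[N:6]1CCCC1.COC(=O)[CH2:3][Cl:5]`

One bond has to be made and one has to be broken: N6-C3 forms and C3-Cl5 breaks in the step `O=CC[N:6]1CCCC1.COC(=O)[CH2:3][Cl:5]>>COC(=O)[CH2:3][N+:6]1(CC=O)CCCC1.[Cl-:5]`. On the left stand two neutral molecules. The amine `O=CC[N:6]1CCCC1` holds a five-membered ring of four carbons and one nitrogen. That ring nitrogen is N6, and it also carries a two-carbon arm that ends in an aldehyde group. N6 has three bonds to carbon and none to hydrogen. The other molecule, `COC(=O)[CH2:3][Cl:5]`, is a methyl ester. Its C3 is a methylene carbon that stands between the ester carbonyl carbon and Cl5.

On the right, `COC(=O)[CH2:3][N+:6]1(CC=O)CCCC1` has N6 bonded to four carbons: the two ring carbons next to it, the carbon of the arm, and C3. N6 now bears a formal positive charge. Cl5 stands alone as `[Cl-:5]`, with a formal negative charge. The ester group and the aldehyde group look the same on both sides of the arrow. So two neutral molecules go in, and a cation and an anion come out. The step drawn here, read from left to right, is a Menshutkin reaction (an amine with an alkyl halide).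

Two things are open for anyone who plans to use this pair: where the top of the climb stands and how high it is. Ground rules come next: energies are given in electronic energy at B3LYP-D3(BJ)/ma-def2-SVP (with p functions on hydrogen) in a conductor-like polarizable continuum model of acetonitrile, unless something else is named, and a barrier is counted from the complex of the two partners; the geometries were optimised in that medium too. Also, by bond order is meant the Wiberg bond order in the IAO basis. Along the path the bonds change in one stage.

Now look at C3 and the two atoms it deals with, N6 and Cl5. On the computed path, at 2% of the stretch of the path in which the bonds change the electronic energy at B3LYP-D3(BJ)/ma-def2-SVP (with p functions on hydrogen) in a conductor-like polarizable continuum model of acetonitrile is 3.3 kcal/mol above the complex of the two partners, with N6-C3 at 2.62 Å (bond order 0.06), C3-Cl5 at 1.89 Å (0.88).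

Where does the transition state lie? The transition state comes at 41% of the stretch of the path in which the bonds change. Judged by how far the bond changes have come, the transition state is central. How high is the barrier there? The calculation finds a barrier in electronic energy above the complex of the two partners at B3LYP-D3(BJ)/ma-def2-SVP (with p functions on hydrogen) in a conductor-like polarizable continuum model of acetonitrile that comes to 10.4 kcal/mol. Beside it stands a barrier in electronic energy above the complex of the two partners at ωB97M-V/def2-TZVP//B3LYP-D3(BJ)/ma-def2-SVP (with p functions on hydrogen) in a conductor-like polarizable continuum model of acetonitrile that comes to 17.8 kcal/mol.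

The atoms to watch next are again N6, C3 and Cl5. At 49% of the stretch of the path in which the bonds change the electronic energy at B3LYP-D3(BJ)/ma-def2-SVP (with p functions on hydrogen) in a conductor-like polarizable continuum model of acetonitrile is 9.9 kcal/mol above the complex of the two partners, with N6-C3 at 2.15 Å (bond order 0.41), C3-Cl5 at 2.35 Å (0.40). The point at 49% of that stretch is not the path's end: its energy stands 31.7 kcal/mol above the minimum at the product end of the path. The step as drawn has a reaction energy in electronic energy between the minima at the two ends of the path at B3LYP-D3(BJ)/ma-def2-SVP (with p functions on hydrogen) in a conductor-like polarizable continuum model of acetonitrile that comes to -21.8 kcal/mol.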